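Start with the drawing: `CN(C)C(=O)[C@@H]1C[C@H:6]2[N:7]=[N:8][C@:1]1(C)[N:4]=[N:2]2>>CN(C)C(=O)[C@@H]1C[CH:6]=[N:7][N:8]=[C:1]1C.[N:2]#[N:4]`. C1 carries a methyl group and is bonded to N4 and N8. C6 carries a hydrogen and is bonded to N2 and N7. The carbon next to C1 holds the dimethylamide group, and a methylene group links that carbon to C6. So C1 and C6 are bridged three ways: by N4 and N2, by N8 and N7, and by those two carbons. Double bonds are drawn between N2 and N4 and between N7 and N8. C1-N4 and N2-C6 break, and N2 and N4 leave as dinitrogen. The ring that remains has six members and still holds the dimethylamide group.

The step drawn here, read from left to right, is a retro-Diels-Alder loss of dinitrogen from the bicyclic adduct of an azine and an alkene.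

From these structures the forecaster thought the two breaking bonds would differ. It reasoned that C1 would tolerate a stretching bond better than C6 because of its methyl group. It expected C1-N4 to lengthen ahead of N2-C6. It pictured a single transition state with no intermediate and no second stage. The forecaster reasoned that the loss of dinitrogen would release a lot of energy, so the transition state should come early. The forecaster assumed that bridged compounds of this kind would give up nitrogen readily on warming, and it inferred the size of the barrier from that.

Now follow the path from the reactant end. Unless something else is named, an energy here is an electronic energy at B3LYP-D3(BJ)/def2-SVP in the gas phase, and a barrier is counted from the minimum at the reactant end of the path. The charges are IAO charges and the bond orders are of Wiberg's kind, in the IAO basis. In the calculation, the bonds to watch are C1-N4 and N2-C6, and at 2% of the stretch of the path in which the bonds change the electronic energy at B3LYP-D3(BJ)/def2-SVP in the gas phase is 1.7 kcal/mol above the minimum at the reactant end of the path, with C1-N4 at 1.56 Å (bond order 0.89), N2-C6 at 1.53 Å (0.91).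

Where does the transition state lie? The transition state lies at 30% of the stretch of the path in which the bonds change. The climb to that point comes out as a 12.5 kcal/mol barrier in electronic energy above the minimum at the reactant end of the path at ωB97M-V/def2-TZVP//B3LYP-D3(BJ)/def2-SVP in the gas phase. Beside it stands a 9.5 kcal/mol barrier in electronic energy above the minimum at the reactant end of the path at B3LYP-D3(BJ)/def2-SVP in the gas phase. The blind forecast of 25.0 kcal/mol for the barrier in electronic energy above the minimum at the reactant end of the path at B3LYP-D3(BJ)/def2-SVP in the gas phase lies 15.5 kcal/mol over the calculated value. On the character of this saddle point, the blind forecast that the transition state would be early does not hold: judged by how far the bond changes have come at the transition state, 42% on average (under 40% early, over 60% late), the transition state is central; the per cent of the stretch says where it lies on the way, which is another measure.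

Do C1-N4 and N2-C6 change one after the other? The blind forecast that C1-N4 would change before N2-C6 along the path does not hold: along the path C1-N4 and N2-C6 change together. At the transition state, C1-N4 and N2-C6 are about equally far along. C1-N4 is half changed at 35% of the stretch of the path in which the bonds change, and N2-C6 is half changed at 36% of that stretch. As for the shape of the path, the blind forecast that the path would run in one stage holds: along the path the bonds change in one stage.

Back to C1-N4 and N2-C6: at 73% of the stretch of the path in which the bonds change the electronic energy at B3LYP-D3(BJ)/def2-SVP in the gas phase is 9.8 kcal/mol below the minimum at the reactant end of the path, with C1-N4 at 2.23 Å (bond order 0.12), N2-C6 at 2.23 Å (0.13). At 73% of that stretch the path is not yet at its end: the energy there lies 27.3 kcal/mol above the minimum at the product end of the path. The calculation puts the whole step at a -37.1 kcal/mol reaction energy in electronic energy between the minima at the two ends of the path at B3LYP-D3(BJ)/def2-SVP in the gas phase.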